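A: Start with what the forecaster could see. It had the drawn structures, `O=CCC#CCO` going to `C=O` and `C=C=C=CO`, and the list of bonds that change. It had no energy, no length and no optimised geometry.

B: And what do the drawings alone tell anyone?

A: The reaction is `O=[CH:8][CH2:5][C:3]#[C:1][CH2:9]O>>O=[CH2:8].O[CH:9]=[C:1]=[C:3]=[CH2:5]`. H9 sits on C9, the carbon that bears the hydroxyl group. C8 is the aldehyde carbon, joined to the methylene carbon C5. Between C9 and C5 lie the two alkyne carbons C1 and C3. C8-H9 forms. C9-H9 breaks. C5-C8 breaks. The reacting atoms H9, C9, C1, C3, C5 and C8 close a ring of six atoms at the transition state.

B: How did the forecaster get from there to a barrier?

A: The forecaster reasoned that the carbonyl carbon would be a reasonable acceptor for the hydrogen. It thought that the hydroxyl group should weaken the bond from C9 to H9 somewhat. The forecaster judged both ends of the transfer to be moderately activated. Against that, it expected the cumulene product to be high in energy, so that the step should run uphill. The forecaster assumed that a fragmentation of this kind with an alkyne partner would demand a large thermal barrier, and it guessed its value from these two sides.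

B: And the look of the transition state?

A: The forecaster argued that an uphill step should have its transition state past the midpoint, and it expected a late one. The hydrogen should then stand closer to C8 than to C9, and the forecaster guessed its two lengths accordingly.

B: Then the geometry. Where does the hydrogen start?

A: The optimised reactant has C9-H9 at 1.11 Å at the reactant end of the path. At the saddle point the calculation finds C9-H9 at 1.41 Å at the transition state. The forecast of 1.40 Å for C9-H9 came out 0.01 Å too short, which counts as a hit.

B: What about the other side of H9?

A: The saddle point shows C8-H9 at 1.36 Å. For this new bond, the forecast of 1.30 Å for C8-H9 came out 0.06 Å too short, which counts as a hit.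

B: And the carbon-carbon bond that lets the small fragment go?

A: The computed path takes it from C5-C8 at 1.53 Å at the reactant end of the path to C5-C8 at 1.99 Å at the transition state.

B: Which motion carries the system over the top?

A: The saddle point has a single imaginary frequency of 1176i cm-1. Within that mode, C9-H9 makes up 50% of the stretching of the three forming and breaking bonds in the imaginary mode, and C8-H9 makes up 48% of the stretching of the three forming and breaking bonds in the imaginary mode.

B: How high is the saddle point? Say how the energies are counted.

A: The convention: unless something else is named, an energy here is an electronic energy at ωB97M-V/def2-TZVP on geometries from B3LYP-D3(BJ)/def2-SVP in the gas phase, and a barrier is counted from the minimum at the reactant end of the path. The products lie at a 26.1 kcal/mol reaction energy in electronic energy between the minima at the two ends of the path at ωB97M-V/def2-TZVP//B3LYP-D3(BJ)/def2-SVP in the gas phase. The climb comes out as a barrier of 84.8 kcal/mol in electronic energy above the minimum at the reactant end of the path at ωB97M-V/def2-TZVP//B3LYP-D3(BJ)/def2-SVP in the gas phase. The blind forecast of 48.0 kcal/mol for the barrier in electronic energy above the minimum at the reactant end of the path at ωB97M-V/def2-TZVP//B3LYP-D3(BJ)/def2-SVP in the gas phase came out 36.8 kcal/mol too low.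

B: Now the bond orders. How far have the bonds come at the top?

A: A word on definitions: the bond orders are of Wiberg's kind, in the IAO basis and the charges are IAO charges, at B3LYP-D3(BJ)/def2-SVP. In these terms, C8-H9 has made 54% of its change in bond order at the transition state, and C9-H9 has made 53% of its change in bond order. For the carbon-carbon bond, C5-C8 has made 49% of its change in bond order. Over the set, the three forming and breaking bonds have made 52% of their change in bond order on average. The calculation also assigns a synchronicity of 0.97 at the transition state.

B: Where along the path does that put the saddle point?

A: On its position, the blind forecast that the transition state would be late does not hold: this is a central transition state.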